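Student: How much does the barrier of this step move when I change the level of theory?

Tutor: Let us begin with the structures as drawn. The reactant is `[H]/N=[C:6](N)\[N+:9](N)=[C-:2]\C`. C6 carries an imino group and an amino group, and its third partner is N9. N9 bears a formal positive charge, holds an amino group of its own, and is double-bonded to C2. C2 bears the formal negative charge and carries a methyl group. So C6 and C2 are both attached to N9 and are neighbours across it. The product is `[H]/N=[C:6](N)\[C:2](C)=[N:9]\N`. There C6 is attached to C2, and N9 stays on C2 through the double bond while keeping its amino group. Reading one drawing against the other, C6-C2 forms and C6-N9 breaks. The carbon with its two nitrogen groups moves from N9 to the adjacent carbon, and at the saddle point the reacting atoms C6, N9 and C2 make a ring of three atoms.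

The saddle point and the minima on both sides of it were optimised once; each further level is a single point on those geometries. How high is the climb, and what does each level make of it? A convention comes before any energy: the level is B3LYP-D3(BJ)/def2-SVP in the gas phase and the energies are given in electronic energy, unless something else is named; a barrier is counted from the minimum at the reactant end of the path.

As for the barriers, on the geometries optimised at B3LYP-D3(BJ)/def2-SVP, the saddle point's and those of the minima on both sides, the barrier in electronic energy above the minimum at the reactant end of the path in the gas phase comes to 36.2 kcal/mol at B3LYP/def2-SVP, 34.8 kcal/mol at M06-2X/def2-TZVP, 35.7 kcal/mol at ωB97M-V/def2-TZVP and 36.4 kcal/mol at B3LYP-D3(BJ)/def2-SVP.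

The reaction energies deserve a paragraph of their own. With the geometry's own level the calculation gives a reaction energy of -42.9 kcal/mol in electronic energy between the minima at the two ends of the path at B3LYP-D3(BJ)/def2-SVP in the gas phase. Leaving out the dispersion term, it gives a reaction energy of -42.7 kcal/mol in electronic energy between the minima at the two ends of the path at B3LYP/def2-SVP//B3LYP-D3(BJ)/def2-SVP in the gas phase. The next functional gives a reaction energy of -42.0 kcal/mol in electronic energy between the minima at the two ends of the path at M06-2X/def2-TZVP//B3LYP-D3(BJ)/def2-SVP in the gas phase. The remaining one gives a reaction energy of -41.0 kcal/mol in electronic energy between the minima at the two ends of the path at ωB97M-V/def2-TZVP//B3LYP-D3(BJ)/def2-SVP in the gas phase.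

Now your question proper, the shifts against the geometry's own level, in the same order. For the dispersion term, at B3LYP-D3(BJ)/def2-SVP, in electronic energy, the D3(BJ) dispersion term moves the barrier, counted from the minimum at the reactant end of the path, by 0.1 kcal/mol, which counts as about the same. Next, going from B3LYP-D3(BJ)/def2-SVP to M06-2X/def2-TZVP//B3LYP-D3(BJ)/def2-SVP, in electronic energy in the gas phase, lowers the barrier, counted from the minimum at the reactant end of the path, by 1.5 kcal/mol. Finally, going from B3LYP-D3(BJ)/def2-SVP to ωB97M-V/def2-TZVP//B3LYP-D3(BJ)/def2-SVP, in electronic energy in the gas phase, moves the barrier, counted from the minimum at the reactant end of the path, by 0.6 kcal/mol, which counts as about the same.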